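What sits at the reacting atoms, read off the drawing: `C/[N:9]=[N+:7](\C)[N-:2]c1c(F)c(F)c(F)c(F)c1F.C[C:1]#[CH:3]>>C[N:9]1[N:7](C)[N:2](c2c(F)c(F)c(F)c(F)c2F)[CH:3]=[C:1]1C`. The step drawn here, read from left to right, is a 1,3-dipolar cycloaddition of an azimine to an alkyne.

The azimine holds the nitrogen chain N9, N7, N2. N9 carries a methyl group and is drawn with a double bond to N7. N7 carries another methyl group and the formal plus charge. N2, at the far end of the chain, carries the formal minus charge and a pentafluorophenyl group: a six-membered carbon ring joined to N2 through one ring carbon, with fluorine on each of the other five, including the two ring carbons right next to the point of attachment. So the two ends of the chain differ: a methyl group on N9, an aryl ring on N2.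

The alkyne is propyne. Its triple bond is C1-C3; C1 carries a methyl group and C3 a hydrogen. The two ends differ here as well. As drawn, N9 pairs with the methyl-bearing C1, and N2 pairs with the hydrogen-bearing C3.

N9-C1 forms and N2-C3 forms, in the same step. N9-N7 drops to a single bond, and C1-C3 drops to a double bond. N7-N2 is drawn as a single bond on both sides of the arrow. At the saddle point the reacting atoms form a ring of five atoms.

The product holds a new five-membered ring of three nitrogens and two carbons, with one double bond in it, between C1 and C3, and no formal charges. C1 keeps its methyl group, C3 its hydrogen, and each nitrogen its own substituent.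

Gas phase, electronic energies, barriers from the separated molecules; the geometries come from B3LYP-D3(BJ)/def2-SVP. The barrier of this step: 12.1 kcal/mol at B3LYP-D3(BJ)/def2-SVP; 17.8 kcal/mol at B3LYP-D3(BJ)/def2-TZVP; the move, +5.7 kcal/mol. That move has a median of +5.2 kcal/mol in its class (255 steps computed alike) and runs from +3.7 kcal/mol to +6.3 kcal/mol in eight of ten: this step lies inside that span. In eight of ten or more of these steps the class's median, added to the barrier at B3LYP-D3(BJ)/def2-SVP, gave the barrier at B3LYP-D3(BJ)/def2-TZVP to within 1.5 kcal/mol: on a next step of the class computed alike allow for that much. On this step itself 12.1 kcal/mol with the median added gives 17.3 kcal/mol, 0.5 kcal/mol from the 17.8 kcal/mol at B3LYP-D3(BJ)/def2-TZVP: within that allowance.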